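What can a forecaster see here, and what stays hidden? The structures are in view, and so are the bonds that change, while every number of the calculation stays out of sight. The step as drawn is `C[C:9]#[N+:6][CH2-:5].C[C:3]#[C:4]c1ccccc1Cl>>C[C:9]1=[N:6][CH2:5][C:3](C)=[C:4]1c1ccccc1Cl`.

As drawn, from left to right, this step is a 1,3-dipolar cycloaddition of a nitrile ylide to an alkyne.

Partner A is `[CH2-:5][N+:6]#[C:9]C`, which bears C5, N6 and C9, and partner B is `C[C:3]#[C:4]c1ccccc1Cl`, which bears C3 and C4. C5 is a methylene end, and C9 carries a methyl group. C3 carries a methyl group, and C4 carries the aryl ring with its chlorine. The bonds that form are C9-C4 and C5-C3. The product holds a five-membered ring with one nitrogen in it.

What could be reasoned from this alone? The forecaster reasoned that a strongly exothermic addition of an electron-rich dipole should keep the barrier down. It argued that both new bonds would form at substituted carbons, and that the aryl ring would have to twist away from the methyl group on C9. The forecaster inferred a figure for the barrier from these opposing points.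

The forecaster expected the two bonds to form unevenly. It reasoned that C5 should carry the largest filled-orbital coefficient of the dipole, and that attack should come at C3 because the aryl group would stabilise the developing character at C4. The forecaster expected C5-C3 to be clearly the shorter distance at the transition state, and it expected the aryl group and the methyl group on C9 to keep C9-C4 further apart. The forecaster concluded from the exothermicity that the transition state would be early.

What has to be known first is the shape of the path. The path has a single stage, and its saddle point carries a single imaginary frequency of 315i cm-1.

How much energy is at stake? The terms need fixing before any figure: energies are given in electronic energy at ωB97M-V/def2-TZVP//B3LYP-D3(BJ)/def2-SVP in the gas phase, unless something else is named, and a barrier is counted from the complex of the two partners. Between the two ends of the path, the calculation has a -90.6 kcal/mol reaction energy in electronic energy between the minima at the two ends of the path at ωB97M-V/def2-TZVP//B3LYP-D3(BJ)/def2-SVP in the gas phase. What does reaching the saddle point cost each partner, and what comes back from their contact? The climb can be split into its parts: the 11.0 kcal/mol of electronic energy to distort partner A, the 7.3 kcal/mol of electronic energy to distort partner B and the electronic interaction energy of -14.4 kcal/mol between them add up to the barrier of 3.9 kcal/mol in electronic energy above the separated molecules at B3LYP-D3(BJ)/def2-SVP in the gas phase. The height that counts here is a separate figure, and the calculation arrives at a barrier in electronic energy above the complex of the two partners at ωB97M-V/def2-TZVP//B3LYP-D3(BJ)/def2-SVP in the gas phase that comes to 12.6 kcal/mol. The blind forecast of 11.0 kcal/mol for the barrier in electronic energy above the complex of the two partners at ωB97M-V/def2-TZVP//B3LYP-D3(BJ)/def2-SVP in the gas phase lies 1.6 kcal/mol under the calculated value and counts as a hit.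

Energy alone leaves the geometry open, so how far apart are the reacting carbons at the saddle point? The optimised structure has C9-C4 measuring 2.50 Å at the transition state. The forecast of 2.50 Å for C9-C4 is exactly the calculated value and counts as a hit. The second pair of carbons shows C5-C3 measuring 2.46 Å. The forecast of 2.20 Å for C5-C3 is 0.26 Å shorter than the calculated value. For scale, the ring at the other end of the path has C9-C4 measuring 1.49 Å at the product end of the path and C5-C3 measuring 1.51 Å.

Two further measures come next, and their terms are these: bond orders are Wiberg bond orders in the IAO basis and charges are IAO charges, at B3LYP-D3(BJ)/def2-SVP. Which way does charge go between the partners? The frontier orbitals come first: the gap from the HOMO of partner A to the LUMO of partner B at B3LYP-D3(BJ)/def2-SVP, 4.2 eV, is smaller than the gap from the HOMO of partner B to the LUMO of partner A at B3LYP-D3(BJ)/def2-SVP, 6.2 eV. In the calculation, partner A has given up 0.16 e of charge at the transition state, and partner B has taken up 0.16 e of charge at the transition state.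

How far have the bonds themselves come? The saddle point has C9-C4 with a bond order of 0.16 at the transition state and C5-C3 with a bond order of 0.22. Two existing bonds need checking as well, and the structure has C4-C3 with a bond order of 2.52 and C5-N6 with a bond order of 1.41. Measured against the whole path, C9-C4 has made 15% of its change in bond order, and C5-C3 has made 21% of its change in bond order. The two forming bonds have made 18% of their change in bond order on average, with a synchronicity of 0.82 at the transition state. The blind forecast that the transition state would be early holds: this is an early transition state.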